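`[N-:9]=[N+:7]=[O:2].CC(=O)N[C:6](C)=[CH2:1]`

Read as drawn, the alkene in each member carries two groups on C6, a methyl group and a varied group, while C1 is an unsubstituted methylene end. In `[CH2:1]=[C:6](C)NC(C)=O` the varied group is acetamido, attached to C6 through its nitrogen; in `[CH2:1]=[C:6](C)C(C)=O` it is acetyl, attached to C6 through its carbonyl carbon. The partner in both cases is `[N-]=[N+]=O`, and the two reactions are written `[N-:9]=[N+:7]=[O:2].CC(=O)N[C:6](C)=[CH2:1]>>CC(=O)N[C@@:6]1(C)[O:2][N:7]=[N:9][CH2:1]1` and `[N-:9]=[N+:7]=[O:2].CC(=O)[C:6](C)=[CH2:1]>>CC(=O)[C@@:6]1(C)[O:2][N:7]=[N:9][CH2:1]1`. O2-C6 and N9-C1 form, closing a ring of five atoms. C6-C1 drops to a single bond, and O2-N7 drops to a single bond as well. In the product C6 carries O2, C1, the methyl group and the varied group. The one change thus sits directly on an atom that gains a bond, next to C1.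

The forecaster pictured N9 as the electrophilic end of the partner. From these structures the forecaster reasoned that N9-C1 would run ahead of O2-C6 and leave partial positive character on C6. The forecaster reasoned that the group on C6 would matter through how well it supports that charge and how high it pushes the occupied pi orbital of the alkene. The forecaster expected the nitrogen lone pair of the acetamido group to donate strongly into the double bond and to spread that charge onto nitrogen. The acetyl group should do the opposite, withdrawing electron density from the alkene and destabilising positive charge on C6. The forecaster concluded that the acetamido member would have the lower barrier and that the gap to the acetyl member would be clear.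

Unless something else is named, barriers are counted from the complex of the two partners and given in electronic energy, in the gas phase, at ωB97M-V/def2-TZVP//B3LYP-D3(BJ)/def2-SVP. The blind forecast that the acetamido member would have the lower barrier does not hold: the barrier in electronic energy above the complex of the two partners at ωB97M-V/def2-TZVP//B3LYP-D3(BJ)/def2-SVP in the gas phase for the acetyl member, 31.0 kcal/mol, is lower than that for the acetamido member, 32.5 kcal/mol. On the size of the gap, the blind forecast of 5.0 kcal/mol for the gap by which the acetamido member would lie below the other, both barriers taken in electronic energy above the complex of the two partners at ωB97M-V/def2-TZVP//B3LYP-D3(BJ)/def2-SVP in the gas phase, came out 6.5 kcal/mol too large. In the calculation, the barrier in electronic energy above the complex of the two partners at ωB97M-V/def2-TZVP//B3LYP-D3(BJ)/def2-SVP in the gas phase of the acetamido member lies 1.5 kcal/mol above that of the acetyl member. The acetamido member also shows a 27.4 kcal/mol barrier in electronic energy above the complex of the two partners at B3LYP-D3(BJ)/def2-SVP in the gas phase for the acetamido member. The acetyl member shows a 26.2 kcal/mol barrier in electronic energy above the complex of the two partners at B3LYP-D3(BJ)/def2-SVP in the gas phase for the acetyl member.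

Charges are IAO charges and bond orders are Wiberg bond orders in the IAO basis, at B3LYP-D3(BJ)/def2-SVP. The varied group stands on C6, and the bond to ask about next is O2-C6. At its carbon end, the charge on C6 at the transition state of the acetamido member, 0.17 e, is more positive than that at the transition state of the acetyl member, 0.02 e. At its oxygen end, the charge on O2 at the transition state of the acetyl member, -0.30 e, is more positive than that at the transition state of the acetamido member, -0.36 e. The two forming bonds are then set against each other within each member. N9-C1 is further along than O2-C6 at the transition state of the acetamido member, and at the transition state of the acetyl member, N9-C1 is further along than O2-C6. As a measure of how evenly the two bonds change, the synchronicity at the transition state of the acetamido member, 0.69, is smaller than that at the transition state of the acetyl member, 0.75. The two members are about the same in the mean share of their change in bond order that the two forming bonds have made and the charge on N9, all at the transition state. The transition state is early in both members. Turning to where the step ends, the reaction energy in electronic energy between the minima at the two ends of the path at ωB97M-V/def2-TZVP//B3LYP-D3(BJ)/def2-SVP in the gas phase for the acetyl member, -9.1 kcal/mol, and that for the acetamido member, -8.8 kcal/mol, are about the same.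

That leaves the methylene end of the double bond. The charge on C1 at the transition state of the acetamido member, -0.30 e, is more negative than that at the transition state of the acetyl member, -0.24 e. Does the charge on C1 at the transition state go along with the barrier here? In this pair the lower barrier in electronic energy above the complex of the two partners at ωB97M-V/def2-TZVP//B3LYP-D3(BJ)/def2-SVP in the gas phase goes with the less negative charge on C1 at the transition state.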